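Question: how does `C=[C:5](O)[CH2:4][CH:3](O)[CH:8](O)[OH:1]` fall apart in one step into `O=CO` and two molecules of `C=CO`, how high is the barrier, and what does the transition state look like?

On seeing the structures, the forecaster thought of a retro-ene reaction with one further sigma bond given up in the same event. The drawn structures set the frame. H1 sits on O1, O1 on C8, and the chain runs on through C3 and C4 to C5, which carries a hydroxyl group and an exocyclic methylene end. O1-H1 breaks, C8-C3 breaks, C4-C5 breaks, and C5-H1 forms. C8-O1 rises to a double bond in the acid fragment, and C3-C4 rises to a double bond in one of the two enol fragments. The reacting atoms O1, C8, C3, C4, C5 and H1 close a ring of six atoms at the transition state.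

The forecaster reasoned that giving up two carbon-carbon single bonds along with a hydrogen shift would demand a tightly organised transition state, and it reasoned that much cleavage would have to be paid for while the compensating pi bonds were still incomplete. The hydroxyl groups on C3 and C8 were expected to steady the positive character developing at those carbons. The oxygen on C5 was expected to polarise the carbon that receives the hydrogen. The forecaster concluded that these groups would ease the barrier relative to a plain hydrocarbon but that it would remain high. For the geometry, it expected both carbon-carbon bonds to be stretched yet still connected at the saddle point, and it expected C4-C5 to be the longer of the two. The forecaster judged that such partial cleavage should place the transition state centrally.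

Now the answer from the calculation, geometry to begin with. The carbon-carbon bond next to the acid carbon starts from a C8-C3 distance of 1.55 Å at the reactant end of the path, and the optimised saddle point has a C8-C3 distance of 1.99 Å at the transition state. On this length, the forecast of 2.05 Å for C8-C3 came out 0.06 Å too long, which counts as a hit. The other carbon-carbon bond, the one to the accepting carbon, starts from a C4-C5 distance of 1.50 Å at the reactant end of the path and stands at the saddle point as a C4-C5 distance of 2.04 Å at the transition state. The forecast of 2.15 Å for C4-C5 came out 0.11 Å too long, which counts as a hit. Set side by side, C8-C3 at the transition state, 1.99 Å, is shorter than C4-C5, 2.04 Å. The hydrogen in transit is found with an O1-H1 distance of 1.34 Å at the transition state and a C5-H1 distance of 1.24 Å.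

The next question is how far each bond has come. For what follows, the charges are IAO charges and the bond orders are of Wiberg's kind, in the IAO basis, at B3LYP-D3(BJ)/def2-SVP. Around the ring, the computed structure carries O1-H1 with a bond order of 0.32 at the transition state and C5-H1 with a bond order of 0.56. The two bonds that become double appear as C8-O1 with a bond order of 1.37 and C3-C4 with a bond order of 1.32. For the hydrogen transfer, O1-H1 has made 62% of its change in bond order, and C5-H1 has made 59% of its change in bond order. For the carbon skeleton, C8-C3 has made 48% of its change in bond order, and C4-C5 has made 58% of its change in bond order. Over the whole set, on average the four forming and breaking bonds stand at 57% of their change in bond order, and the analysis assigns a synchronicity of 0.95 at the transition state. As to the course of the path, the path has a single stage. Regarding where the saddle point lies between the two ends, the blind forecast that the transition state would be central holds: the saddle point is central.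

What remains is the energy. The convention comes in here: the level is ωB97M-V/def2-TZVP//B3LYP-D3(BJ)/def2-SVP in the gas phase and the energies are given in electronic energy, unless something else is named; a barrier is counted from the minimum at the reactant end of the path. The fragmentation has a reaction energy of 12.1 kcal/mol in electronic energy between the minima at the two ends of the path at ωB97M-V/def2-TZVP//B3LYP-D3(BJ)/def2-SVP in the gas phase. For the height of the saddle point, the geometry level itself yields a barrier in electronic energy above the minimum at the reactant end of the path at B3LYP-D3(BJ)/def2-SVP in the gas phase that comes to 78.2 kcal/mol. A second functional returns a barrier in electronic energy above the minimum at the reactant end of the path at M06-2X/def2-TZVP//B3LYP-D3(BJ)/def2-SVP in the gas phase that comes to 89.0 kcal/mol. The reference level ends the series with a barrier in electronic energy above the minimum at the reactant end of the path at ωB97M-V/def2-TZVP//B3LYP-D3(BJ)/def2-SVP in the gas phase that comes to 89.6 kcal/mol. Against that value, the blind forecast of 58.0 kcal/mol for the barrier in electronic energy above the minimum at the reactant end of the path at ωB97M-V/def2-TZVP//B3LYP-D3(BJ)/def2-SVP in the gas phase came out 31.6 kcal/mol too low.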